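Bonds to make and break, by atom label, come first, read from the drawing: `CCC[C@@:3]1(C)[CH:8]=[CH:6][C:2]1=O>>CCC/[C:3](C)=[CH:8]\[CH:6]=[C:2]=O`. The step drawn here, read from left to right, is an electrocyclic ring opening of a cyclobutenone to a vinylketene. The reactant is a four-membered ring of C2, C3, C8 and C6, with a carbonyl oxygen on C2 and a ring double bond between C6 and C8, each of which carries one hydrogen. C3 is a stereocentre and bears a methyl and a propyl group. The one bond that breaks is C2-C3, and the ring opens there. C6-C8 drops to a single bond. C8-C3 rises to a double bond. C2-C6 rises to a double bond as well, and C2 ends up doubly bonded to both C6 and oxygen, the ketene end of an open chain. In the product, the propyl group on C3 and C6 on C8 are drawn on the same side of the C8-C3 double bond. The level is B3LYP-D3(BJ)/def2-SVP throughout, and the kind of energy is electronic; the zero of every barrier is the reactant at its lowest located minimum; nothing was optimised in a solvent model: the gas-phase geometries are kept, and the energy in such a model is computed on them as they are. For this step a barrier of 27.7 kcal/mol in the gas phase stands beside one of 29.2 kcal/mol in a conductor-like polarizable continuum model of acetonitrile, and the shift is +1.5 kcal/mol. Across the 919 steps counted in this class, the shift of the barrier has +1.4 kcal/mol as its median and +0.4 kcal/mol to +2.1 kcal/mol as the span of eight in ten; this step, itself counted, lies within that span. For a further step that belongs to this class, the class's rule gives that step's barrier in the conductor-like model of acetonitrile as the one in the gas phase plus 1.4 kcal/mol, plus or minus 1.0 kcal/mol, the farthest that the span runs from its median; the margin tells how well the one medium's barrier can stand in for the other's, nothing on the continuum model's accuracy; with 1.0 kcal/mol of margin on 1.4 kcal/mol, eight cases of ten share the sign of the shift, while its size runs from +0.4 kcal/mol to +2.1 kcal/mol. Worked through for this step, 27.7 kcal/mol plus 1.4 kcal/mol equals 29.1 kcal/mol; the barrier computed in the conductor-like model of acetonitrile is 29.2 kcal/mol, so that 0.1 kcal/mol lies between the two, inside the margin; the barrier in the gas phase, left as it is, lies 1.5 kcal/mol from the value computed in the conductor-like model of acetonitrile.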